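Nothing here goes on trust, so begin with what is drawn. In `C=CC[N:7]=[N+:2]=[N-:6]` an allyl group sits on N7, N2 stands in the middle of the three nitrogens with the formal plus charge, and terminal N6 carries the formal minus charge. In `C[C:1]#[C:5]C(F)F` the triple bond joins C1 and C5; C1 carries a methyl group and C5 a difluoromethyl group. The step as drawn is `C=CC[N:7]=[N+:2]=[N-:6].C[C:1]#[C:5]C(F)F>>C=CC[n:7]1[n:2][n:6][c:5](C(F)F)[c:1]1C`. As drawn, from left to right, this step is a 1,3-dipolar cycloaddition of an azide to an alkyne.

N7 and N6 are the two ends of the azide, C1 and C5 the two ends of the triple bond. N7 ends up joined to C1 and N6 to C5, so a ring closes. Two bonds form, N7-C1 and N6-C5. In the product `C=CC[n:7]1[n:2][n:6][c:5](C(F)F)[c:1]1C` the allyl group stays on N7, the methyl group sits on C1, and the difluoromethyl group sits on C5. N7-N2 and N2-N6 are drawn as double bonds in `C=CCN=[N+]=[N-]` and C1-C5 as a triple bond in `CC#CC(F)F`; all three stand in the ring of `C=CCn1nnc(C(F)F)c1C`.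

A number needs its terms stated: unless something else is named, an energy here is an electronic energy at B3LYP-D3(BJ)/def2-SVP in the gas phase, and a barrier is counted from the complex of the two partners. In the same spirit, bond orders are Wiberg bond orders in the IAO basis.

Take N7 and C1, then N6 and C5: how far apart do they stand near the start of the stretch? At 3% of the stretch of the path in which the bonds change the electronic energy at B3LYP-D3(BJ)/def2-SVP in the gas phase is 13.6 kcal/mol above the complex of the two partners, with N7-C1 at 2.47 Å (bond order 0.08), N6-C5 at 2.49 Å (0.07).

Where on that stretch does the transition state lie? The transition state lies at 29% of the stretch of the path in which the bonds change. And how high does it stand above the complex of the two partners? The climb comes out as a barrier in electronic energy above the complex of the two partners at B3LYP-D3(BJ)/def2-SVP in the gas phase that comes to 19.1 kcal/mol. Beside it stands a barrier in electronic energy above the complex of the two partners at ωB97M-V/def2-TZVP//B3LYP-D3(BJ)/def2-SVP in the gas phase that comes to 22.2 kcal/mol. How far have the bond changes come by then? Judged by how far the bond changes have come at the transition state, 21% on average (under 40% early, over 60% late), the transition state is early; the per cent of the stretch says where it lies on the way, which is another measure. Along the path the bonds change in one stage.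

Back now to the same four atoms, N7, C1, N6 and C5. What do these pairs show at a point beyond the transition state, and where does the energy stand there? At 51% of the stretch of the path in which the bonds change the electronic energy at B3LYP-D3(BJ)/def2-SVP in the gas phase is 11.7 kcal/mol above the complex of the two partners, with N7-C1 at 1.98 Å (bond order 0.55), N6-C5 at 1.91 Å (0.61). At 51% of that stretch the path is not yet at its end: the energy there lies 83.4 kcal/mol above the minimum at the product end of the path. The step carries a reaction energy of -71.7 kcal/mol in electronic energy between the minima at the two ends of the path at B3LYP-D3(BJ)/def2-SVP in the gas phase.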